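`F/[CH:2]=[CH:5]/[CH:1]=[CH2:6].COC(=O)[C:4](F)=[CH2:3]`

What changes, bond by bond, between the two sides of the step drawn here, and where does this step stand among the steps of its class? C2 carries a fluorine atom and one hydrogen, its neighbour C5 carries one hydrogen, C4 carries a fluorine atom and a methyl ester group, and its partner C3 is a methylene end. The reaction as drawn is `F/[CH:2]=[CH:5]/[CH:1]=[CH2:6].COC(=O)[C:4](F)=[CH2:3]>>COC(=O)[C@@:4]1(F)[CH2:6][CH:1]=[CH:5][C@@H:2](F)[CH2:3]1`. As drawn, from left to right, this step is a Diels-Alder reaction. On the left stands `[CH2:6]=[CH:1]/[CH:5]=[CH:2]/F`, a chain of four carbons running from C2 through C5 and C1 to C6, with double bonds C2-C5 and C1-C6, the single bond C1-C5 between them, and a methylene end at C6. Beside it stands `[CH2:3]=[C:4](F)C(=O)OC`, with its double bond C4-C3. On the right stands one molecule, `COC(=O)[C@@:4]1(F)[CH2:6][CH:1]=[CH:5][C@@H:2](F)[CH2:3]1`, a six-membered carbon ring with one double bond. New on the product side are the bonds C6-C4 and C2-C3, each joining an end of the chain to a carbon of the other molecule. C4-C3 drops to a single bond, C6-C1 and C5-C2 each drop to a single bond, and C1-C5 rises to a double bond. C2 and C4 are stereocentres, each drawn with a defined configuration, and C3 is the ring atom between them. Electronic energies in the gas phase are used throughout; both levels are run on one set of geometries, from B3LYP-D3(BJ)/def2-SVP; a reaction energy is the difference between the separate, relaxed molecules of the two sides. This step's reaction energy is -39.8 kcal/mol at B3LYP/def2-SVP and -48.2 kcal/mol at B3LYP-D3(BJ)/def2-SVP, a shift of -8.4 kcal/mol. Among the 4,069 steps counted for this class, the shift has a median of -9.3 kcal/mol, eight of ten from -11.3 kcal/mol to -7.7 kcal/mol; among those counted, this step lies inside that span. Given a further step of the class, the reaction energy at B3LYP-D3(BJ)/def2-SVP is estimated as the one at B3LYP/def2-SVP less 9.3 kcal/mol, give or take 2.0 kcal/mol, that span's farthest reach from its median; that margin is on the change of level alone. Worked on this step, -39.8 kcal/mol less 9.3 kcal/mol makes -49.1 kcal/mol; the calculation at B3LYP-D3(BJ)/def2-SVP has -48.2 kcal/mol; 0.9 kcal/mol apart, inside the margin.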